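`C/[N:6]=[CH:5]/[C:8](Br)=[N+:7]=[N-:2]`

Which bonds have to be made and broken, N6-N2 among them, to get from one side to the other of `C/[N:6]=[CH:5]/[C:8](Br)=[N+:7]=[N-:2]>>C[n:6]1[cH:5][c:8](Br)[n:7][n:2]1`?

The step drawn here, read from left to right, is a ring closure of an alpha-diazoimine to a 1,2,3-triazole.

N6-N2 is the one new bond: it joins the imine nitrogen to the terminal nitrogen of the diazo group and closes the ring. None has to be broken outright, as every atom pair linked in the reactant remains linked in the product. The reactant is an open chain in which N6 is double-bonded to C5, C5 is joined to the diazo carbon C8, and the diazo group carries a formal plus charge on N7 and a formal minus charge on N2. The product is an uncharged five-membered ring of three nitrogen atoms and two carbon atoms. With the ring drawn in alternating single and double bonds, N6-C5 and C8-N7 each drop to a single bond and C5-C8 rises to a double bond. As drawn, N6 carries a methyl group, C5 a hydrogen atom and C8 a bromine atom.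

The two reaction energies told here are taken between the reactant and the product, each at its lowest located minimum, as the product side's energy less the reactant side's; energies, geometries and harmonic frequencies alike come from B3LYP-D3(BJ)/def2-SVP, gas phase; the class is one in which one molecule becomes another; each species counts as an ideal gas at 1 atm, 298.15 K. The correction of this step is +3.3 kcal/mol: its reaction energy is -25.4 kcal/mol in electronic energy and -22.1 kcal/mol in free energy. The number of molecules stays the same, so translation and nearly all rotation carry over: the entropy term alone comes to +2.0 kcal/mol; beside the entropy term stands +1.3 kcal/mol of zero-point energy and thermal enthalpy. For the 14,077 computed steps of whatever class in which one molecule becomes another, the largest with 26 non-hydrogen atoms, the corrections centre on a median of 0.0 kcal/mol, with four in five between -1.7 kcal/mol and +2.8 kcal/mol; without a class to go by, the estimate is the electronic reaction energy itself, give or take 2.8 kcal/mol. Among 92 counted steps of this class the median correction is +3.1 kcal/mol; +2.3 kcal/mol to +3.7 kcal/mol holds four in five; this step's own correction lies inside that range. The class's rule gives a further step's reaction energy in free energy as its electronic reaction energy plus 3.1 kcal/mol, give or take 0.8 kcal/mol, that range's farthest reach from its median; it is the correction's spread that the margin measures: how accurate the reaction energy is at this level is another matter. This step by the coarser rule: -25.4 kcal/mol unchanged, against -22.1 kcal/mol from the calculation, a gap of 3.3 kcal/mol, outside that rule's margin of 2.8 kcal/mol. The class's rule yields -25.4 kcal/mol plus 3.1 kcal/mol, that is -22.3 kcal/mol, and leaves 0.2 kcal/mol to the computed -22.1 kcal/mol: inside the class's margin of 0.8 kcal/mol; on this step the class's rule is the closer of the two.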